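`C[SiH:1](C)[CH2:5][C:6](c1ccccc1)=[O:3]>>C[SiH:1](C)[O:3][C:6](c1ccccc1)=[CH2:5]`

`C[SiH:1](C)[CH2:5][C:6](c1ccc(Br)cc1)=[O:3]>>C[SiH:1](C)[O:3][C:6](c1ccc(Br)cc1)=[CH2:5]`

As drawn, from left to right, either reaction is a 1,3-shift of a silyl group from carbon to oxygen.

Both reactions share one reacting chain of four atoms: Si1, C5, C6 and O3. In each reactant the silicon atom Si1 carries two methyl groups and a hydrogen atom, and its fourth bond goes to the methylene carbon C5. C5 is bonded to the carbonyl carbon C6, which holds O3 by a double bond and also bears a benzene ring. Each reactant is an aryl ketone with a dimethylsilyl group on the carbon beside the carbonyl group, and no atom carries a formal charge. In both reactions Si1-O3 forms and Si1-C5 breaks, in the same step. C5-C6 rises to a double bond, and C6-O3 drops to a single bond. The one change lies in the ring. In the hydrogen member the ring position opposite the carbon bonded to C6 holds a hydrogen atom; in the bromo member that position holds a bromine atom. This group stands neither on an atom that gains or loses a bond nor next to one: it is further off, across the ring. The products are silyl enol ethers: C5 ends as a terminal methylene group, and O3 links C6 to Si1.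

A gap is called only where it is larger than 1.0 kcal/mol; both members' barriers are counted from the reactant at its lowest located minimum; the energies in both media rest on the geometries optimised in the gas phase; electronic energy and the level B3LYP-D3(BJ)/def2-SVP apply to every barrier here.

The hydrogen member's barrier stands at 31.9 kcal/mol and the bromo member's at 33.3 kcal/mol in the gas phase: the hydrogen member has the lower barrier, by 1.4 kcal/mol.

In a conductor-like polarizable continuum model of acetonitrile the calculation gives 33.0 kcal/mol for the hydrogen member and 34.8 kcal/mol for the bromo member: the hydrogen member has the lower barrier, by 1.8 kcal/mol.

The change from the gas phase to the conductor-like model of acetonitrile moves the hydrogen member's barrier by +1.1 kcal/mol and the bromo member's by +1.5 kcal/mol; with its sign, as the bromo member's barrier less the hydrogen member's, the gap reads +1.4 kcal/mol and then +1.8 kcal/mol: a move of 0.4 kcal/mol.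

Across 196 counted pairs of 185 reactions in this class, a gap moves by 0.5 kcal/mol in the median where a barrier moves by 0.8 kcal/mol (sizes alone), and by 0.9 kcal/mol or less in eight pairs of ten; 127 of the pairs have a gap that is called in the gas phase: in the conductor-like model of acetonitrile the order is kept in 114 of these, turned round in none and too close to call in 13; this pair is among those counted.

With a further pair of the class in view, the gap in the gas phase stands for the gap in the conductor-like model of acetonitrile, give or take 0.9 kcal/mol in eight cases of ten; a barrier by itself moves by 0.8 kcal/mol in the median, more than a gap (0.5 kcal/mol) but less than twice as far; these numbers are on the change of medium alone, not on how true the continuum model is.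

The gap of this pair moves by 0.4 kcal/mol, which lies within the 0.9 kcal/mol that covers eight cases of ten; the pair's order holds: the hydrogen member has the lower barrier in the gas phase and in the conductor-like model of acetonitrile.

How often such an estimate holds was counted on some computed cases of the class; for further cases it may hold less often.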